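Student: Can you walk me through what happens when this nitrone meets this alkene, from the two separate molecules to the ring?

Tutor: Gladly. We start at the reactant end, with both molecules exactly as drawn. The reaction reads `c1ccc([N+:9](=[CH2:7])[O-:8])cc1.C/[CH:1]=[CH:4]\CC#N>>C[C@@H:1]1[CH2:7][N:9](c2ccccc2)[O:8][C@@H:4]1CC#N`. The step drawn here, read from left to right, is a 1,3-dipolar cycloaddition of a nitrone to an alkene.

Take the nitrone `[CH2:7]=[N+:9]([O-:8])c1ccccc1`. N9 carries the phenyl ring and a formal positive charge. It is double-bonded to C7, a methylene end, and single-bonded to O8, which holds a formal negative charge. Now the alkene `C/[CH:1]=[CH:4]\CC#N`. Its double bond joins C1 and C4. C1 bears the methyl group, and C4 bears a methylene group that carries the cyano group. C7, N9 and O8 make up the dipole, and C1 and C4 are the two alkene carbons that it adds across.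

Now read off what has to change. Two bonds form: C7-C1 and O8-C4. C7-N9 drops to a single bond, and C1-C4 drops to a single bond. The drawn product holds a ring of five atoms, running C1, C7, N9, O8, C4 and back to C1. In it N9 still carries the phenyl ring, the formal charges are gone, C1 keeps its methyl group, and C4 keeps the side chain with the cyano group. The path computed here is the endo one, with methyl as the reference group.

Two conventions hold for the numbers to come. Bond orders are Wiberg bond orders in the IAO basis. What follows is electronic energy at B3LYP-D3(BJ)/def2-SVP in the gas phase, with each barrier counted from the complex of the two partners, wherever nothing else is named.

Now look at the two pairs of atoms that have to join, C7 with C1 and O8 with C4. The point at 2% of the stretch of the path in which the bonds change has an electronic energy at B3LYP-D3(BJ)/def2-SVP in the gas phase of 5.0 kcal/mol above the complex of the two partners, with 2.77 Å for C7-C1 (bond order 0.05), 2.64 Å for O8-C4 (0.05).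

Where does the transition state lie? The transition state comes at 47% of the stretch of the path in which the bonds change.

How high is the barrier at that saddle point? The calculation finds a 12.3 kcal/mol barrier above the complex of the two partners, in electronic energy at B3LYP-D3(BJ)/def2-SVP in the gas phase. The same geometry carries a 16.9 kcal/mol barrier above the complex of the two partners, in electronic energy at ωB97M-V/def2-TZVP//B3LYP-D3(BJ)/def2-SVP in the gas phase.

How far have the two forming bonds come there? At the transition state the two forming bonds stand, on average, at 35% of their change in bond order; under 40% counts as early and over 60% as late, so it is early; the per cent of the stretch measures something else, the place on the way. Along the path the bonds change in one stage.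

Look again at C7-C1 and O8-C4. The point at 51% of the stretch of the path in which the bonds change has an electronic energy at B3LYP-D3(BJ)/def2-SVP in the gas phase of 12.2 kcal/mol above the complex of the two partners, with 2.12 Å for C7-C1 (bond order 0.44), 2.18 Å for O8-C4 (0.33).

From the point at 51% of that stretch the energy has 40.5 kcal/mol yet to fall to the minimum at the product end of the path. The step has a -28.3 kcal/mol reaction energy between the minima at the two ends of the path, in electronic energy at B3LYP-D3(BJ)/def2-SVP in the gas phase.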